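Take this reaction and look at the groups on its reacting atoms: `C[N+:5](=[CH2:2])[N-:9]C(=O)c1ccccc1.C[C:7]#[CH:3]>>C[N:5]1[CH2:2][C:7](C)=[CH:3][N:9]1C(=O)c1ccccc1`. As drawn, from left to right, this step is a 1,3-dipolar cycloaddition of an azomethine imine to an alkyne.

What do you have in the first molecule, `C[N+:5](=[CH2:2])[N-:9]C(=O)c1ccccc1`? Read it as a chain of three atoms: C2, N5 and N9. C2 is a methylene end, with two hydrogens, and a double bond joins it to N5. N5 carries a methyl group and the formal positive charge. N9 stands on N5 through a single bond, carries the formal negative charge and bears a benzoyl group.

And the second molecule, `C[C:7]#[CH:3]`? A triple bond runs between C7 and C3. C7 carries a methyl group, and C3 is the terminal carbon, with one hydrogen.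

Which atoms meet? The two ends of the chain meet the two alkyne carbons. C2-C7 forms, joining the methylene end to the carbon with the methyl group. N9-C3 forms, joining the nitrogen with the benzoyl group to the terminal carbon. C2-N5 drops to a single bond, and C7-C3 drops from a triple to a double bond.

What is new in the product, `C[N:5]1[CH2:2][C:7](C)=[CH:3][N:9]1C(=O)c1ccccc1`? You now have a five-membered ring, and neither nitrogen has a formal charge. C2 is a ring methylene group, C7 holds C2 and its methyl group, and C3 holds N9 and its one hydrogen.

In this class two molecules meet at the saddle point; level, geometries and harmonic frequencies: B3LYP-D3(BJ)/def2-SVP; ideal gases, 298.15 K, 1 atm each; barriers count from the separated molecules. From electronic to Gibbs free energy a barrier adds three changes: zero-point energy, thermal enthalpy, and entropy times minus the temperature. This step has an electronic barrier of 10.0 kcal/mol; in free energy it stands at 22.6 kcal/mol: a correction of +12.6 kcal/mol. Taken alone the entropy term amounts to +12.0 kcal/mol; joining two freely moving molecules into one unit at the saddle point trades translation and rotation for vibration. Counted over 65 of the class's steps, the correction has a median of +13.2 kcal/mol; the middle four fifths reach from +11.8 kcal/mol to +15.0 kcal/mol; the step told here lies inside that range. With 13.2 kcal/mol added, the electronic barrier met the barrier in free energy within 1.8 kcal/mol in at least four of five counted steps; the same serves for a further step of the class. Checked on this step itself: 23.2 kcal/mol from the rule, 22.6 kcal/mol from the calculation, a distance of 0.6 kcal/mol, inside the margin.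

How often such an estimate holds was counted on some computed cases of the class; for further cases it may hold less often.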